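`F[C:5]F.CC(=O)c1ccc([C:9]#[C:4]C(F)(F)F)cc1`

Two fluorines sit on C5, a trifluoromethyl group sits on C4, and a benzene ring with an acetyl group para to the alkyne sits on C9: all of that can be read off `F[C:5]F.CC(=O)c1ccc([C:9]#[C:4]C(F)(F)F)cc1>>CC(=O)c1ccc([C:9]2=[C:4](C(F)(F)F)[C:5]2(F)F)cc1`. C5 has the two fluorines as its only neighbours. The trifluoromethyl carbon stays bonded to C4 on both sides of the arrow, and the ring stays bonded to C9. C9-C4 is drawn triple on the left and double on the right. Two bonds form, C5-C9 and C5-C4. The step drawn here, read from left to right, is an addition of a singlet carbene to an alkyne (a cyclopropene forms).

What would anyone guess from the drawing alone? The forecaster reasoned that the two fluorines on C5 made the carbene electrophilic but sluggish. The forecaster argued that the trifluoromethyl group and the acetyl-bearing ring drew density from the triple bond. An electrophilic carbene should meet a raised barrier on such a deactivated alkyne. The forecaster reasoned that C9 could bear partial positive charge better than C4, and it expected C5-C9 to change before C5-C4, but that inference runs the usual rule backwards: an electrophile tends to bond first to the carbon less able to bear that charge. The forecaster judged that an exothermic addition would pass an early transition state. The path should run as a single kinetic stage with no intermediate.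

Those are claims, and claims need numbers. The level is B3LYP-D3(BJ)/def2-SVP in the gas phase and the energies are given in electronic energy, unless something else is named; a barrier is counted from the complex of the two partners. Bond orders are Wiberg bond orders in the IAO basis and charges are IAO charges.

How far is C5 from C9 and from C4 at the opening point of the stretch? 3% into the stretch of the path in which the bonds change, the electronic energy at B3LYP-D3(BJ)/def2-SVP in the gas phase stands at 2.1 kcal/mol above the complex of the two partners; C5-C9 is 2.90 Å long (bond order 0.06), C5-C4 is 2.55 Å long (0.08).

Where does the transition state lie? The transition state comes at 26% of the stretch of the path in which the bonds change.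

Which distances does that saddle have for C5-C9 and C5-C4? 26% into the stretch of the path in which the bonds change, the electronic energy at B3LYP-D3(BJ)/def2-SVP in the gas phase stands at 3.9 kcal/mol above the complex of the two partners; C5-C9 is 2.69 Å long (bond order 0.18), C5-C4 is 2.15 Å long (0.27).

How high, then, is the climb over that saddle? The calculation gives a barrier in electronic energy above the complex of the two partners at ωB97M-V/def2-TZVP//B3LYP-D3(BJ)/def2-SVP in the gas phase that comes to 7.8 kcal/mol. Beside it stands a barrier in electronic energy above the complex of the two partners at B3LYP-D3(BJ)/def2-SVP in the gas phase that comes to 3.9 kcal/mol. The blind forecast of 14.0 kcal/mol for the barrier in electronic energy above the complex of the two partners at B3LYP-D3(BJ)/def2-SVP in the gas phase was 10.1 kcal/mol too high.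

On the position of the saddle, the blind forecast that the transition state would be early holds: judged by how far the bond changes have come at the transition state, 22% on average (under 40% early, over 60% late), the transition state is early; the per cent of the stretch says where it lies on the way, which is another measure.

Do C5-C9 and C5-C4 change in a fixed sequence? The blind forecast that C5-C9 would change before C5-C4 along the path has the numbers leaning against it: they put C5-C4 ahead, though not by enough on every measure for a firm call.

And the course of the path as a whole? The forecast that the path would run in one stage does not hold: the path runs in two stages through a single transition state, with no minimum between them.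

How long are C5-C9 and C5-C4 at the last point told here? 98% into the stretch of the path in which the bonds change, the electronic energy at B3LYP-D3(BJ)/def2-SVP in the gas phase stands at 34.4 kcal/mol below the complex of the two partners; C5-C9 is 1.62 Å long (bond order 0.84), C5-C4 is 1.41 Å long (1.03).

The point at 98% of that stretch is not the path's end: its energy stands 19.7 kcal/mol above the minimum at the product end of the path. The whole step carries a reaction energy of -54.1 kcal/mol in electronic energy between the minima at the two ends of the path at B3LYP-D3(BJ)/def2-SVP in the gas phase.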